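`C[n:8]1cc(N)[cH:2][cH:4]1`

A: Two bonds do the work. C4-H4 breaks and N8-H4 forms: the hydrogen on C4 moves over to the neighbouring ring nitrogen. The starting material is `C[n:8]1[cH:4][cH:2]c(N)c1`, a five-membered ring with a methyl group on N8 and an amino group on a ring carbon.

B: And the product?

A: `C[NH+:8]1[C-:4]=[CH:2]C(N)=C1`. As drawn, N8 carries four substituents and a positive formal charge, and C4 is left with a negative formal charge and no hydrogen. With labels the step is `C[n:8]1cc(N)[cH:2][cH:4]1>>C[NH+:8]1C=C(N)[CH:2]=[C-:4]1`.

B: What do the reacting atoms look like at the saddle point?

A: N8, C4 and H4 form a three-membered ring there. C2, the carbon neighbour of C4, lies outside that ring.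

B: Where do the geometries come from?

A: The saddle point and the minima on both sides were optimised at B3LYP-D3(BJ)/def2-SVP. The other levels are single points on those structures.

B: Then my questions are these. What does the dispersion term do to the barrier? What does a change of level do to it? How high is the barrier at each level?

A: A convention comes in here: energies are given in electronic energy at B3LYP-D3(BJ)/def2-SVP in the gas phase, unless something else is named, and a barrier is counted from the minimum at the reactant end of the path.

B: Take the dispersion term.

A: The answer of the calculation is that at B3LYP-D3(BJ)/def2-SVP, in electronic energy, the D3(BJ) dispersion term moves the barrier, counted from the minimum at the reactant end of the path, by 0.5 kcal/mol, which counts as about the same.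

B: Now the second single-point level.

A: Here, set against B3LYP-D3(BJ)/def2-SVP, M06-2X/def2-TZVP//B3LYP-D3(BJ)/def2-SVP lowers the barrier, counted from the minimum at the reactant end of the path, by 1.9 kcal/mol, both in electronic energy in the gas phase.

B: And the barriers themselves, level by level?

A: For this hydrogen shift, the barrier in electronic energy above the minimum at the reactant end of the path in the gas phase, always with the saddle point and the minima on both sides as optimised at B3LYP-D3(BJ)/def2-SVP, comes to 85.3 kcal/mol at B3LYP-D3(BJ)/def2-SVP, 85.8 kcal/mol at B3LYP/def2-SVP and 83.3 kcal/mol at M06-2X/def2-TZVP.

B: What does the product cost relative to the reactant at the geometry's own level?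

A: The computed path has a 71.5 kcal/mol reaction energy in electronic energy between the minima at the two ends of the path at B3LYP-D3(BJ)/def2-SVP in the gas phase.

B: With the dispersion term left out?

A: That single point yields a 72.4 kcal/mol reaction energy in electronic energy between the minima at the two ends of the path at B3LYP/def2-SVP//B3LYP-D3(BJ)/def2-SVP in the gas phase.

B: And at the remaining level?

A: There the two end points are separated by a 68.0 kcal/mol reaction energy in electronic energy between the minima at the two ends of the path at M06-2X/def2-TZVP//B3LYP-D3(BJ)/def2-SVP in the gas phase.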